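Student: How high is the barrier for closing a bond across this diaminopyrrole ring, and what does the transition state look like?

Tutor: Let us begin as a forecaster did who saw only the drawings. The forecaster thought at once of a ring closure paid for by the pi system of the five-membered ring. The starting compound is `N[c:4]1[cH:2][cH:8][nH][c:1]1N`, a ring of four carbons and one nitrogen with amino groups on the neighbouring carbons C1 and C4. The product is `N[C:4]1=[CH:2][CH:8]2N[C:1]12N`. C1 and C8 both sit next to the ring nitrogen, and the bond C1-C8 forms between them. No bond is drawn as broken. In the product, C1, C8 and the nitrogen make a three-membered ring. C1, C4, C2 and C8 make a four-membered ring that shares the new bond with it.

The forecaster reasoned that the stabilization of the cyclic pi system would have to be given up on the way. It reasoned further that the fused small rings would make the product costly in energy, so that the step should run steeply against the energy gradient. The forecaster concluded that the saddle point should therefore look like the product, and it expected the new bond to be rather short there. The amino group on C1 was expected to support the reacting carbon during the closure, which should take something off the barrier. The amino group on C4 was thought to help less.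

Now to the calculation, geometry to begin with. The optimised saddle point has C1-C8 at 1.99 Å at the transition state, and it carries a single imaginary frequency of 382i cm-1. On this distance, the blind forecast of 1.92 Å for C1-C8 at the transition state is 0.07 Å shorter than the calculated value and counts as a hit. For scale, the same pair of atoms ends as C1-C8 at 1.48 Å at the product end of the path.

Next, how high is the climb? A convention is needed here: energies are given in electronic energy at ωB97M-V/def2-TZVP//B3LYP-D3(BJ)/def2-SVP in the gas phase, unless something else is named, and a barrier is counted from the minimum at the reactant end of the path. The closure comes out with a 93.1 kcal/mol barrier in electronic energy above the minimum at the reactant end of the path at ωB97M-V/def2-TZVP//B3LYP-D3(BJ)/def2-SVP in the gas phase. The blind forecast of 66.0 kcal/mol for the barrier in electronic energy above the minimum at the reactant end of the path at ωB97M-V/def2-TZVP//B3LYP-D3(BJ)/def2-SVP in the gas phase lies 27.1 kcal/mol under the calculated value. The other end of the path lies at a reaction energy of 67.4 kcal/mol in electronic energy between the minima at the two ends of the path at ωB97M-V/def2-TZVP//B3LYP-D3(BJ)/def2-SVP in the gas phase.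

What remains is where on the way the saddle point stands. One more convention: bond orders are Wiberg bond orders in the IAO basis and charges are IAO charges, at B3LYP-D3(BJ)/def2-SVP. The new contact shows a bond order of 0.46 for C1-C8 at the transition state, and C1-C8 has made 43% of its change in bond order. Around the carbon frame the calculation finds a bond order of 0.97 for C1-C4, a bond order of 1.78 for C4-C2 and a bond order of 1.01 for C8-C2. The two carbons that meet can also be followed by their charges. C1 carries 0.15 e on C1 at the reactant end of the path and 0.27 e on C1 at the transition state. Its partner carries -0.12 e on C8 at the reactant end of the path and -0.32 e on C8 at the transition state. As for the course of the path, the path runs in one stage. Concerning the position of the saddle point along it, the blind forecast that the transition state would be late does not hold: the transition state is central.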